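The forecaster could see the structures, the bonds that change, the level and the medium, but no number of the calculation. The reaction as drawn is `C1[C@H](CC[C@H](C1)n1c2ncnc(N)c2c(Oc2cc(ccn2)C(F)(F)F)n1)[N:3](CCC[CH2:5][Br:9])C>>n1cnc(c2c(Oc3cc(ccn3)C(F)(F)F)nn(c21)[C@H]1CC[C@@H]([N+:3]2(C)CCC[CH2:5]2)CC1)N.[Br-:9]`. In the reactant, N3 bears a methyl group, a cyclohexane ring and a chain of four carbons, and the terminal carbon of that chain, C5, carries Br9. The opposite carbon of the cyclohexane ring bears a fused bicyclic heterocycle with an amino group and an ether link to a pyridine ring that has a trifluoromethyl group. The organic product is a cation with a new five-membered ring, and bromide is the anion beside it. N3-C5 forms and C5-Br9 breaks.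

In kind, the step is a ring closure in which an amine drives out bromide from its own chain.

The forecaster reasoned that the nitrogen lone pair would attack C5 from behind the carbon-bromine bond. It reasoned that a neutral molecule would split into a cation and an anion, and that charge would separate. It thought the nitrogen a fairly good nucleophile and C5 an open primary carbon. The forecaster expected the four-carbon tether to reach behind the carbon-bromine bond only with some bending. It assumed that this penalty and the favourable preorganisation would roughly offset each other. The forecaster concluded with a single value for the barrier. The forecaster expected a late transition state, since bromide would have to separate substantially before the ion pair gained its Coulomb attraction. It expected C5-Br9 to be strongly stretched. It expected N3-C5 to be fairly short, though well above its final length.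

Geometries and energies were computed with OrbMol v2, which is a neural network potential. The scale is gas-phase electronic energy, from the minimum on the reactant side, except where stated. The energy balance of the step is a reaction energy of -0.3 kcal/mol, between the two end minima, where the products stay together as an ion pair. The transition state comes with a barrier of 23.1 kcal/mol; the blind forecast of 22.0 kcal/mol for the barrier lay 1.1 kcal/mol too low. The path started from one initial conformer.

Now the geometry and the bonding of the two changing bonds. The Wiberg bond orders stem from GFN2-xTB. For the leaving bromide, the calculation returns C5-Br9 of length 1.96 Å in the path's first minimum. The transition state has C5-Br9 of length 2.51 Å at the transition state; the forecast of 2.62 Å for C5-Br9 ended up 0.11 Å too long. The same structure carries C5-Br9 with a bond order of 0.54.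

On the side of the new bond, the computed structures give N3-C5 at 1.51 Å at the path's end. The transition state carries N3-C5 with a bond order of 0.33 at the saddle point. Its geometry has N3-C5 at 2.06 Å at the saddle; the forecast of 2.03 Å for N3-C5 was 0.03 Å too short. By these lengths and bond orders, the transition state lies earlier than the forecaster expected. The potential imitates ωB97M-V with def2-TZVPD.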